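Which groups sit on the reacting atoms? The azide `N#CC[N:3]=[N+:6]=[N-:7]` is a chain of three nitrogens, N3, N6 and N7. N3 stands at one end of that chain and carries a cyanomethyl group, a methylene carbon with a cyano group on it. N7 is the terminal nitrogen and bears no group. N6 stands between them, with the formal positive charge as drawn, and N7 has the formal negative charge. The alkyne `C1CC1[C:9]#[CH:2]` has two carbons joined by a triple bond. C9 carries a three-membered ring, the cyclopropyl group, and C2 carries one hydrogen.

What can these two molecules do with each other? Each end of the azide chain can take one carbon of the alkyne, and this can happen in two ways. Two bonds form on each path, and either product is a five-membered ring. On the substituted carbon at substituted nitrogen path, N3-C9 and N7-C2 form: `N#CC[N:3]=[N+:6]=[N-:7].C1CC1[C:9]#[CH:2]>>N#CC[n:3]1[n:6][n:7][cH:2][c:9]1C1CC1`. The product is `N#CC[n:3]1[n:6][n:7][cH:2][c:9]1C1CC1`, in which the ring nitrogen with the cyanomethyl group and the ring carbon with the cyclopropyl group are neighbours. On the substituted carbon at terminal nitrogen path, N3-C2 and N7-C9 form. The product is `N#CC[n:3]1[cH:2][c:9](C2CC2)[n:7][n:6]1`, in which C2 stands in the ring between N3 and C9.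

Which of the two should have the lower barrier? The forecaster reasoned that the cyanomethyl group would leave the azide electron poor and that the empty orbital of the azide would be the controlling one. It reasoned that the cyclopropyl group would act as a mild donor and that the filled orbital of the alkyne would be concentrated on C2. The forecaster argued that the best orbital match would pair C2 with N3, but this is mistaken, since the empty orbital of an azide is larger on the terminal nitrogen, N7, than on the substituted one. It thought that the groups on N3 and C9 would get in each other's way when those two atoms bond, and that the two groups would stay clear of each other on the rival path. The forecaster judged that neither effect would be large. The forecaster expected that the substituted carbon at terminal nitrogen path would have the lower barrier, and it guessed a definite gap between the two.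

Barriers are counted from the separated molecules; unless something else is named they are given in electronic energy, in the gas phase, at ωB97M-V/def2-TZVP//B3LYP-D3(BJ)/def2-SVP. The blind forecast that the substituted carbon at terminal nitrogen path would have the lower barrier does not hold: the barrier in electronic energy above the separated molecules at ωB97M-V/def2-TZVP//B3LYP-D3(BJ)/def2-SVP in the gas phase on the substituted carbon at terminal nitrogen path, 19.4 kcal/mol, is higher than that on the substituted carbon at substituted nitrogen path, 18.0 kcal/mol. As for the size of the gap, the blind forecast of 1.5 kcal/mol for the gap by which the substituted carbon at terminal nitrogen path would lie below the other, both barriers taken in electronic energy above the separated molecules at ωB97M-V/def2-TZVP//B3LYP-D3(BJ)/def2-SVP in the gas phase, came out 2.9 kcal/mol too large.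

Next come the two saddle points themselves. The bond orders are of Wiberg's kind, in the IAO basis, at B3LYP-D3(BJ)/def2-SVP. Take the path that joins N3 to C9. N3-C9 has made 19% of its change in bond order at the transition state of the substituted carbon at substituted nitrogen path, and N7-C2 has made 24% of its change in bond order. The rival path joins N3 to C2. N3-C2 has made 22% of its change in bond order at the transition state of the substituted carbon at terminal nitrogen path, and N7-C9 has made 21% of its change in bond order. At the transition state of the substituted carbon at terminal nitrogen path, N3-C2 and N7-C9 are about equally far along. The transition state is early in both paths.

The two barriers can now be set against each other. The substituted carbon at substituted nitrogen path is favoured over the substituted carbon at terminal nitrogen path, of the paths computed, and the barrier in electronic energy above the separated molecules at ωB97M-V/def2-TZVP//B3LYP-D3(BJ)/def2-SVP in the gas phase of the substituted carbon at terminal nitrogen path lies 1.4 kcal/mol above that of the substituted carbon at substituted nitrogen path.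

What sets the two transition states apart? The share of bond change made at each is one candidate. The mean share of their change in bond order that the two forming bonds have made at the transition state of the substituted carbon at substituted nitrogen path, 21%, and that at the transition state of the substituted carbon at terminal nitrogen path, 22%, are about the same. The balance between the two forming bonds is the next question. The synchronicity at the transition state of the substituted carbon at terminal nitrogen path, 0.99, is larger than that at the transition state of the substituted carbon at substituted nitrogen path, 0.89.

The products of the two paths are the next thing to compare. The reaction energy in electronic energy between the separate, relaxed molecules of the two sides at ωB97M-V/def2-TZVP//B3LYP-D3(BJ)/def2-SVP in the gas phase on the substituted carbon at substituted nitrogen path, -74.8 kcal/mol, and that on the substituted carbon at terminal nitrogen path, -74.4 kcal/mol, are about the same.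

One further pair of barriers remains. The barrier in electronic energy above the separated molecules at B3LYP-D3(BJ)/def2-SVP in the gas phase on the substituted carbon at terminal nitrogen path, 13.9 kcal/mol, is higher than that on the substituted carbon at substituted nitrogen path, 12.0 kcal/mol.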